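A: Start with the drawing, `[CH2:3]=[C:6](C#N)[CH2:4][O:5][C:7](=[CH2:1])OC`. C7 carries a methoxy group and O5, and a double bond joins it to the methylene end C1.

B: And beyond O5?

A: O5 is joined to C4, a methylene group, and C4 is joined to C6. C6 carries the cyano group and a double bond to the second methylene end, C3. Read along the chain, the six atoms run C1, C7, O5, C4, C6, C3. The drawing has no ring in it, and C1 and C3 stand at the two ends of that chain.

B: Neither methylene end carries a substituent, then?

A: Neither. The methoxy group and the cyano group stand on C7 and C6, the central atoms of their three-atom units.

B: What has to happen to these atoms?

A: The two ends meet. The whole change is `CO[C:7]([O:5][CH2:4][C:6](C#N)=[CH2:3])=[CH2:1]>>CO[C:7](=[O:5])[CH2:1][CH2:3][C:6](C#N)=[CH2:4]`. C1-C3 forms and O5-C4 breaks. C7-O5 rises to a double bond, C1-C7 drops to a single bond, C4-C6 rises to a double bond, and C6-C3 drops to a single bond. The product, `C=C(C#N)CCC(=O)OC`, carries an ester group at one end of its chain and the cyano group on a new alkene at the other.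

B: Which bonds should I keep my eye on?

A: The two drawn as forming and breaking, C1-C3 and O5-C4.

B: Where is the fork, if both paths make and break the same bonds?

A: In the name of the path. The reacting atoms form a ring of six atoms at the transition state, and that ring is a chair on one path and a boat on the other.

B: What would one expect from the structures, before any number?

A: The forecaster reasoned that the two three-atom fragments would lie staggered in the chair and eclipsed in the boat. The forecaster thought that groups on central atoms would leave the intrinsic preference for the chair in place. It reasoned that the cyano group would act on both paths alike. The methoxy group on C7 was thought to soften the difference somewhat. The forecaster expected that the chair path would have the lower barrier. It also expected a gap typical of an acyclic case with central substituents and somewhat reduced by that softening. What follows is electronic energy at ωB97M-V/def2-TZVP on geometries from B3LYP-D3(BJ)/def2-SVP in the gas phase wherever nothing else is named, with each barrier counted from the reactant at its lowest located minimum. On the ordering of the two paths, the blind forecast that the chair path would have the lower barrier holds: the barrier in electronic energy above the reactant at its lowest located minimum at ωB97M-V/def2-TZVP//B3LYP-D3(BJ)/def2-SVP in the gas phase on the boat path, 22.9 kcal/mol, is higher than that on the chair path, 20.9 kcal/mol. The blind forecast of 5.0 kcal/mol for the gap by which the chair path would lie below the other, both barriers taken in electronic energy above the reactant at its lowest located minimum at ωB97M-V/def2-TZVP//B3LYP-D3(BJ)/def2-SVP in the gas phase, came out 3.0 kcal/mol too large.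

B: Where does that leave the two paths side by side?

A: The chair path is favoured over the boat path, of the paths computed, and the barrier in electronic energy above the reactant at its lowest located minimum at ωB97M-V/def2-TZVP//B3LYP-D3(BJ)/def2-SVP in the gas phase of the boat path lies 2.0 kcal/mol above that of the chair path.

B: Follow each path to its saddle point. What has become of the forming bond and the breaking bond there?

A: The optimised structure on one path has 2.24 Å for C1-C3 and 1.69 Å for O5-C4 at the chair transition state, and on the other it has 2.20 Å for C1-C3 and 1.63 Å for O5-C4 at the boat transition state.

B: Bond by bond, how do they compare?

A: For the forming bond, C1-C3 at the chair transition state, 2.24 Å, is longer than that bond at the boat transition state, 2.20 Å. For the breaking bond, O5-C4 at the boat transition state, 1.63 Å, is shorter than that bond at the chair transition state, 1.69 Å.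

B: And the progress of each bond?

A: The bond orders are of Wiberg's kind, in the IAO basis, at B3LYP-D3(BJ)/def2-SVP. On that measure, at the chair transition state, C1-C3 and O5-C4 are about equally far along. Across the pair, the two paths are about the same in the share of its change in bond order that C1-C3 has made and the share of its change in bond order that O5-C4 has made, all at the transition state.

B: Where do the saddle points stand between reactant and product?

A: The transition state is early in both paths.

B: And the energy of the overall change?

A: The reaction energy in electronic energy between the separate, relaxed molecules of the two sides at ωB97M-V/def2-TZVP//B3LYP-D3(BJ)/def2-SVP in the gas phase on the chair path, -38.7 kcal/mol, and that on the boat path, -38.7 kcal/mol, are about the same.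

B: One last question: how do the two barriers look at the level used for the geometries?

A: The barrier in electronic energy above the reactant at its lowest located minimum at B3LYP-D3(BJ)/def2-SVP in the gas phase on the chair path, 17.9 kcal/mol, and that on the boat path, 18.4 kcal/mol, are about the same.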